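`O=[C:9]=[CH:3]F.CC(C)(C)OC[CH:2]=[O:6]`

Straight off the drawing: C3 of the ketene `O=[C:9]=[CH:3]F` carries a fluorine and a hydrogen, and C9 next to it carries a doubly bonded oxygen with no label. The partner is the aldehyde `CC(C)(C)OC[CH:2]=[O:6]`: C2 carries a hydrogen and a methylene group, and that methylene is bonded to an ether oxygen with a tert-butyl group on it. The product side is one molecule, `CC(C)(C)OC[C@H:2]1[C@@H:3](F)[C:9](=O)[O:6]1`.

As drawn, from left to right, this step is a [2+2] cycloaddition of a ketene with a carbonyl compound to a beta-lactone.

Two bonds are new on the product side. C3-C2 forms between the fluorine-bearing carbon of the ketene and the aldehyde carbon. C9-O6 forms between the central carbon of the ketene and the aldehyde oxygen. C3-C9 drops to a single bond, and C2-O6 drops to a single bond; neither pair of atoms comes apart, and no atom leaves either partner. The product contains a ring of four atoms. Going round it, C2 is bonded to C3, C3 to C9, C9 to O6 and O6 back to C2. C9 is now the carbonyl carbon of the lactone. C2 and C3 are stereocentres in the product, each drawn with a defined configuration.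

One set of geometries, optimised at B3LYP-D3(BJ)/def2-SVP, serves both levels; all energies are electronic energies in the gas phase; reaction energies are differences between the separate, relaxed molecules of the two sides. The reaction energy of this step is -46.6 kcal/mol at B3LYP-D3(BJ)/def2-SVP, -39.8 kcal/mol at B3LYP-D3(BJ)/def2-TZVP: the reaction energy shifts by +6.8 kcal/mol. For this class (383 counted steps), the shift has its median at +6.3 kcal/mol; +5.4 kcal/mol to +7.4 kcal/mol holds eight of ten; this step is among those counted and lies inside that span. For a further step of this class, its reaction energy at B3LYP-D3(BJ)/def2-SVP plus 6.3 kcal/mol stands for the one at B3LYP-D3(BJ)/def2-TZVP, usually to within 1.1 kcal/mol (how far the span above reaches from its median); the margin is on the shift between the two levels alone, not on how accurate either level is. Applied to this step, the rule turns -46.6 kcal/mol into -40.3 kcal/mol (plus 6.3 kcal/mol), where B3LYP-D3(BJ)/def2-TZVP gives -39.8 kcal/mol; the difference, 0.5 kcal/mol, is inside the margin.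

How often such an estimate holds was counted on some computed cases of the class; for further cases it may hold less often.

With the geometries unchanged, a better level, ωB97M-V/def2-TZVP, gives this step a reaction energy of -46.8 kcal/mol.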